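`C[C:7]1(C)[N:1]=[N:4][C:2](OC(F)(F)F)(OC(F)(F)F)[O:9]1`

Note to self on what one barrier number means. Two methyl groups sit on C7 and two trifluoromethoxy groups sit on C2. Those two carbons are bonded to the ring nitrogens, N1 on C7 and N4 on C2, and O9 bridges them on the other side. The starting molecule is a five-membered ring with two nitrogens and one oxygen in it. The whole step as drawn: `C[C:7]1(C)[N:1]=[N:4][C:2](OC(F)(F)F)(OC(F)(F)F)[O:9]1>>C[C-:7](C)[O+:9]=[C:2](OC(F)(F)F)OC(F)(F)F.[N:1]#[N:4]`.

As drawn, from left to right, this step is a loss of dinitrogen from a 2,5-dihydro-1,3,4-oxadiazole to a short-lived carbonyl ylide.

The drawing has C2-N4 and N1-C7 break. The two nitrogens leave as dinitrogen, and the other fragment carries its formal charges as negative on C7 and positive on O9.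

The forecaster reasoned that two sigma bonds must stretch at once before the stable dinitrogen pays anything back. It expected a transition state with ylide character, so the groups on both ring carbons should lower the barrier somewhat. The forecaster judged the trifluoromethoxy oxygens to be weak donors, and it thought the methyl groups would still support the ylide. The forecaster reasoned that the release of dinitrogen would roughly offset the cost of the ylide. The oxygen substituents and the two methyl groups should support the product, so the forecaster expected the step to end downhill.

Convention first: energies are given in electronic energy at ωB97M-V/def2-TZVP//B3LYP-D3(BJ)/def2-SVP in the gas phase, unless something else is named, and a barrier is counted from the reactant at its lowest located minimum. For this saddle point the calculation gives a 39.1 kcal/mol barrier in electronic energy above the reactant at its lowest located minimum at ωB97M-V/def2-TZVP//B3LYP-D3(BJ)/def2-SVP in the gas phase. On the height of the climb: the blind forecast of 32.0 kcal/mol for the barrier in electronic energy above the reactant at its lowest located minimum at ωB97M-V/def2-TZVP//B3LYP-D3(BJ)/def2-SVP in the gas phase lies 7.1 kcal/mol under the calculated value.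

Same geometries, other levels: on the geometries optimised at B3LYP-D3(BJ)/def2-SVP, the saddle point's and those of the minima on both sides, the barrier in electronic energy above the reactant at its lowest located minimum in the gas phase comes to 30.4 kcal/mol at B3LYP-D3(BJ)/def2-SVP, 31.4 kcal/mol at B3LYP-D3(BJ)/6-31G(d), 39.0 kcal/mol at M06-2X/6-31G(d), 37.8 kcal/mol at PBE0-D3(BJ)/def2-SVP and 39.1 kcal/mol at ωB97M-V/def2-TZVP. Each of these can be set against the level that made the geometries. For the first of three swaps, set against B3LYP-D3(BJ)/def2-SVP, B3LYP-D3(BJ)/6-31G(d)//B3LYP-D3(BJ)/def2-SVP moves the barrier, counted from the reactant at its lowest located minimum, by 1.0 kcal/mol, which counts as about the same, both in electronic energy in the gas phase. Next in the row, set against B3LYP-D3(BJ)/def2-SVP, M06-2X/6-31G(d)//B3LYP-D3(BJ)/def2-SVP raises the barrier, counted from the reactant at its lowest located minimum, by 8.6 kcal/mol, both in electronic energy in the gas phase. The third swap, in the same terms: set against B3LYP-D3(BJ)/def2-SVP, PBE0-D3(BJ)/def2-SVP//B3LYP-D3(BJ)/def2-SVP raises the barrier, counted from the reactant at its lowest located minimum, by 7.4 kcal/mol, both in electronic energy in the gas phase.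

Continuum solvent comes last, with four models to go through. Going from the gas phase to a conductor-like polarizable continuum model of acetonitrile at B3LYP-D3(BJ)/def2-SVP, in electronic energy, moves the barrier, counted from the reactant at its lowest located minimum, by 0.7 kcal/mol, which counts as about the same. With the second model, going from the gas phase to the SMD (solvation model based on density) continuum model of acetonitrile at B3LYP-D3(BJ)/def2-SVP, in electronic energy, raises the barrier, counted from the reactant at its lowest located minimum, by 1.1 kcal/mol. For the third, going from the gas phase to a conductor-like polarizable continuum model of toluene at B3LYP-D3(BJ)/def2-SVP, in electronic energy, moves the barrier, counted from the reactant at its lowest located minimum, by 0.5 kcal/mol, which counts as about the same. And with the fourth, going from the gas phase to the SMD (solvation model based on density) continuum model of toluene at B3LYP-D3(BJ)/def2-SVP, in electronic energy, moves the barrier, counted from the reactant at its lowest located minimum, by 0.6 kcal/mol, which counts as about the same.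

The step ends on a reaction energy in electronic energy between the minima at the two ends of the path at ωB97M-V/def2-TZVP//B3LYP-D3(BJ)/def2-SVP in the gas phase that comes to 27.0 kcal/mol. The calculation also reports a reaction energy in electronic energy between the minima at the two ends of the path at B3LYP-D3(BJ)/def2-SVP in the gas phase that comes to 23.5 kcal/mol. It further holds a reaction energy in electronic energy between the separate, relaxed molecules of the two sides at ωB97M-V/def2-TZVP//B3LYP-D3(BJ)/def2-SVP in the gas phase that comes to 32.3 kcal/mol. The blind forecast of -6.0 kcal/mol for the reaction energy in electronic energy between the separate, relaxed molecules of the two sides at ωB97M-V/def2-TZVP//B3LYP-D3(BJ)/def2-SVP in the gas phase lies 38.3 kcal/mol under the calculated value.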